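`N#C[C:9]([CH:2]=[CH2:3])=[CH2:4].CC(C)[CH:5]=[O:6]`

Your task is the pair of new bonds C4-C5 and C3-O6, and the reaction that has to make them is `N#C[C:9]([CH:2]=[CH2:3])=[CH2:4].CC(C)[CH:5]=[O:6]>>CC(C)[C@@H:5]1[CH2:4][C:9](C#N)=[CH:2][CH2:3][O:6]1`. The step drawn here, read from left to right, is a hetero-Diels-Alder reaction of a diene with a heterodienophile.

What are you looking at on the left? One partner is a butadiene, the four-carbon chain C4, C9, C2, C3 with its double bonds at C4-C9 and C2-C3. The other is an aldehyde, with its carbon-oxygen double bond at C5-O6. On the right stands one molecule, a dihydropyran: a six-membered ring of five carbons and one oxygen. Which end goes where? C4, a methylene end of the diene, bonds to the aldehyde carbon C5, and C3, the other methylene end, bonds to the aldehyde oxygen O6. What has to break? No connection between two atoms is lost altogether; three double bonds each give up one bond. C4-C9 drops to a single bond, C2-C3 drops to a single bond, and C5-O6 drops to a single bond. C9-C2 rises to a double bond, the one double bond of the ring. What sits at the reacting atoms? C9, an inner carbon of the diene, carries the cyano group. C5 carries an isopropyl group and one hydrogen, and in the product it is a stereocentre, drawn as a single configuration.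

In this class two molecules become one; each reaction energy is the difference between the separate, relaxed molecules of the two sides: what the product side has, less what the reactant side has; geometries, harmonic frequencies and energies are all computed at B3LYP-D3(BJ)/def2-SVP in the gas phase. This step's reaction energy is -28.4 kcal/mol in electronic energy and -23.1 kcal/mol with zero-point energy: a correction of +5.3 kcal/mol. The correction is a change in zero-point energy, the energy that every vibration keeps even at absolute zero: two molecules end as one, so free motion has turned into further vibrations, and the product side holds more zero-point energy. Taking every class together, over 22,029 computed steps in which two molecules become one, none larger than 28 non-hydrogen atoms, the median correction is +4.5 kcal/mol, four in five from +3.4 kcal/mol to +5.6 kcal/mol; for a step whose class is not counted, that gives: electronic reaction energy plus 4.5 kcal/mol, margin 1.1 kcal/mol. That count is mostly of cycloadditions, though, and a whole class of any kind can lie outside its margin. Among 648 counted steps of this class the median correction is +5.0 kcal/mol; +3.4 kcal/mol to +5.7 kcal/mol holds four in five; the step told here stands inside that range. The reaction energy with zero-point energy of a further step of this class is estimated by its electronic reaction energy plus 5.0 kcal/mol, the margin being 1.6 kcal/mol, that range's farthest reach from its median; neither margin says how accurate a reaction energy is at this level: each measures the spread of the correction. Here the rule by the count of molecules yields -23.9 kcal/mol and the calculation -23.1 kcal/mol: a gap of 0.8 kcal/mol, inside that rule's margin of 1.1 kcal/mol. By the class's rule the estimate is -28.4 kcal/mol plus 5.0 kcal/mol, or -23.4 kcal/mol: a gap of 0.3 kcal/mol to the computed -23.1 kcal/mol, inside that rule's margin of 1.6 kcal/mol; the nearer estimate is the class's.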